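Begin with what you can read off at the reacting atoms in `C/[CH:3]=[CH:4]\O.C=[C:5](C)[N:8](C)N>>C=[C:5](C)[CH:3](C)[CH:4](O)[N:8](C)N`: C3 carries a methyl group, C4 a hydroxyl group, C5 a methyl group and a methylene end, and N8 a methyl group and an amino group. This step is classed by the bonds that change in it: a carbon-carbon bond forms, a carbon-nitrogen bond forms, a carbon-nitrogen bond breaks and a carbon-carbon double bond becomes a single bond; the other members are steps that start from two molecules, taken from a public data set and computed anew, that share this pattern. Of a structure only the changing bonds, and which of them have an atom in common, decide on membership; 10 non-hydrogen atoms is the largest member's size.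

What are the two molecules in front of you? The one holding C3 and C4 is an enol, with a double bond between these two carbons and one hydrogen on each of them. The other is a hydrazine: N8 is joined to the second nitrogen and to C5, and C5 is an alkene carbon that holds no hydrogen.

Which bonds change, and between which atoms? You can name all of them from the drawing. N8-C5 breaks, which parts the nitrogen from its alkene carbon. C5-C3 forms at the methyl-bearing end of the enol, and N8-C4 forms at its hydroxyl-bearing end. C3-C4 drops to a single bond. And what shape do the reacting atoms take? At the saddle point C3, C4, N8 and C5 form a ring of four atoms.

What is new in the product? The two enol carbons now stand between C5 and N8. C3 bears C5 beside its methyl group and its hydrogen, C4 bears N8 beside its hydroxyl group and its hydrogen, and N8 bears C4 where C5 stood.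

On geometries from B3LYP-D3(BJ)/def2-SVP throughout: electronic energies in the gas phase, with barriers from the separated molecules. This step's barrier is 66.1 kcal/mol at B3LYP/def2-SVP and 56.0 kcal/mol at B3LYP-D3(BJ)/def2-SVP: it moves by -10.1 kcal/mol. The 217 steps of its class computed alike show -7.1 kcal/mol in the median for that change, eight of ten between -9.3 kcal/mol and -5.9 kcal/mol: this step lies under the lower end of that span. The barrier at B3LYP-D3(BJ)/def2-SVP of a next step computed alike is estimated by its barrier at B3LYP/def2-SVP with the class's median added, give or take 2.2 kcal/mol: it held in eight of ten or more of these steps. Left as it stands, this step's 66.1 kcal/mol at B3LYP/def2-SVP lies 10.1 kcal/mol from its barrier at B3LYP-D3(BJ)/def2-SVP; the sum with the median, 59.0 kcal/mol, is 3.0 kcal/mol off, outside the allowance. This step belongs to the 217 steps counted.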